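`C/[N:7]=[C:6](C)\[C:2](O)=[CH:9]/N`

Four atoms carry all the change in this step: N7, C6, C2 and C9, and at the saddle point they make up a ring of four reacting atoms. The starting material is the open chain `C/[N:7]=[C:6](C)\[C:2](O)=[CH:9]/N`. Read along it: N7 bears a methyl group and is double-bonded to C6, C6 carries a methyl group and is joined by a single bond to C2, C2 holds the hydroxyl group and is double-bonded to C9, and C9 carries the amino group and one hydrogen. The product is `C[N:7]1[C:6](C)=[C:2](O)[CH:9]1N`, a small nitrogen ring.

What has to happen is plain from the two drawings. The two ends of the chain meet, and C9-N7 forms. Inside the chain the double bonds shift by one place. C6-N7 drops to a single bond. C2-C9 drops to a single bond. C2-C6 rises to a double bond. No atom leaves and no hydrogen moves; the substituents stay where they were.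

As somebody who makes compounds and only reads calculations, I ask two things of such a closure. How high is the climb to the saddle point? And what does the closed ring cost against the open chain? A third question comes with any quoted barrier: what does the number become when other levels are applied to the same optimised structures?

A word on conventions before any energy: what follows is electronic energy at B3LYP-D3(BJ)/def2-SVP in the gas phase wherever nothing else is named, with each barrier counted from the minimum at the reactant end of the path.

Start with the level at which the geometries were found. For the closure the calculation gives a barrier of 54.2 kcal/mol in electronic energy above the minimum at the reactant end of the path at B3LYP-D3(BJ)/def2-SVP in the gas phase. The ring product comes with a 15.6 kcal/mol reaction energy in electronic energy between the minima at the two ends of the path at B3LYP-D3(BJ)/def2-SVP in the gas phase.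

Next, the dispersion term is left out. That leaves a barrier of 53.9 kcal/mol in electronic energy above the minimum at the reactant end of the path at B3LYP/def2-SVP//B3LYP-D3(BJ)/def2-SVP in the gas phase, and for the two ends a 14.5 kcal/mol reaction energy in electronic energy between the minima at the two ends of the path at B3LYP/def2-SVP//B3LYP-D3(BJ)/def2-SVP in the gas phase. On the role of that term, at B3LYP-D3(BJ)/def2-SVP, in electronic energy, the D3(BJ) dispersion term moves the barrier, counted from the minimum at the reactant end of the path, by 0.3 kcal/mol, which counts as about the same.

The remaining level differs in both of its parts. Here the computed values are a barrier of 60.4 kcal/mol in electronic energy above the minimum at the reactant end of the path at M06-2X/def2-TZVP//B3LYP-D3(BJ)/def2-SVP in the gas phase and a 14.1 kcal/mol reaction energy in electronic energy between the minima at the two ends of the path at M06-2X/def2-TZVP//B3LYP-D3(BJ)/def2-SVP in the gas phase. Set against the geometry's own level, in electronic energy in the gas phase, the change from B3LYP-D3(BJ)/def2-SVP to M06-2X/def2-TZVP//B3LYP-D3(BJ)/def2-SVP raises the barrier, counted from the minimum at the reactant end of the path, by 6.2 kcal/mol.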